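`CC[c:9]1o[cH:6][cH:5][cH:1]1.N#C[C:4]#[C:3]C#N>>CC[C@:9]12O[C@H:6]([CH:5]=[CH:1]1)[C:3](C#N)=[C:4]2C#N`

`CS[c:9]1o[cH:6][cH:5][cH:1]1.N#C[C:4]#[C:3]C#N>>CS[C@@:9]12O[C@@H:6]([CH:5]=[CH:1]1)[C:3](C#N)=[C:4]2C#N`

Read from left to right, both reactions drawn here are of one class: each is a Diels-Alder reaction with an alkyne as the dienophile.

What stays the same in the ethyl member and the methylthio member is the alkyne, dicyanoacetylene: C4 and C3 are joined by a triple bond, and each carries one cyano group. The other partner in each member is a furan, a five-membered ring of one oxygen and four carbons, in the order C9, C1, C5 and C6. Oxygen links C9 and C6, and the furan is drawn with double bonds at C9-C1 and C5-C6. In each member, two bonds form: C9-C4 and C6-C3. No bond breaks. C4-C3 becomes a double bond, C9-C1 and C5-C6 each drop to a single bond, and C1-C5 rises to a double bond. The one group that is changed sits on C9, an atom that gains a bond: the ethyl member has an ethyl group there, attached through carbon, and the methylthio member has a methylthio group, attached through sulfur. C6 carries hydrogen in both. Each product is a bicycle: a ring of six carbons, C9, C1, C5, C6, C3 and C4, bridged across C9 and C6 by the oxygen.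

All barriers here come from one level, B3LYP-D3(BJ)/def2-SVP, in the gas phase; both kinds of energy rest on the geometries computed at B3LYP-D3(BJ)/def2-SVP, and the harmonic frequencies are computed there too; no lower barrier is named where the two lie within 1.0 kcal/mol; for either member a barrier is the height above the separated molecules; 298.15 K and 1 atm, ideal gas, are the conditions of the free energies; two freely moving molecules have become one body at the saddle point, which trades translation and rotation for vibration, and the free energy counts this trade where the electronic energy does not. In electronic energy, the ethyl member has a barrier of 11.0 kcal/mol and the methylthio member one of 9.8 kcal/mol: the two lie 1.2 kcal/mol apart, and the methylthio member has the lower barrier. The ethyl member comes to a barrier of 22.6 kcal/mol in free energy, the methylthio member to one of 21.6 kcal/mol: 1.0 kcal/mol apart, and so too close to call. The change from electronic energy to free energy moves the ethyl member's barrier by +11.6 kcal/mol and the methylthio member's by +11.8 kcal/mol; taken as the methylthio member's barrier less the ethyl member's, the gap is -1.2 kcal/mol in electronic energy and -1.0 kcal/mol in free energy, a move of 0.2 kcal/mol. With 67 pairs of 89 reactions of this class counted, the same change of the kind of energy moves a barrier by 12.2 kcal/mol in the median and a pair's gap by 0.3 kcal/mol, sizes without sign; eight of ten gaps move by 0.7 kcal/mol or less; of the 44 pairs whose gap is called in electronic energy, the order is kept in free energy by 41, turned round by none and too close to call for 3; this pair is among those counted. If a further pair of this class is in question, take the gap in electronic energy as the estimate of the gap in free energy, usually to within 0.7 kcal/mol; the barriers themselves move at least twice as far: 12.2 kcal/mol in the median against 0.3 kcal/mol; these numbers are on the change of the kind of energy alone, not on how true the harmonic treatment is. Worked on this pair: a move of 0.2 kcal/mol, within the 0.7 kcal/mol that eight of ten keep; the pair's order, called in electronic energy, comes too close to call in free energy.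

How often such an estimate holds was counted on some computed cases of the class; for further cases it may hold less often.

Outside that comparison, on the same geometries, the more reliable ωB97M-V/def2-TZVP gives electronic barriers of 12.3 kcal/mol for the ethyl member and 13.8 kcal/mol for the methylthio member. By those values the ethyl member has the lower barrier, the reverse of the order found above. In free energy, by the same corrections as above, they become 23.9 kcal/mol for the ethyl member and 25.6 kcal/mol for the methylthio member, so there the ethyl member has the lower barrier.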